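The forecaster thought at once of the terminal alkene in this reaction: `C(=C1/C(N(c2cccc(Cl)c2)N=C1C)=O)/c1c2c(cccc2)n(c1)C[CH:8]=[CH2:1].[O-:3][N+:9]#[C:2]c1ccc(cc1)F>>c1ccc2c(c1)n(C[C@@H:8]1[O:3][N:9]=[C:2](c3ccc(F)cc3)[CH2:1]1)cc2/C=C1/C(C)=NN(C1=O)c1cccc(Cl)c1`.

In kind, the step is a cycloaddition of a nitrile oxide to a terminal alkene.

What do the drawn structures settle? In the substrate, C8 carries the methylene group on the indole nitrogen, and C1 is the terminal carbon of the alkene. In the nitrile oxide, C2 bears the fluorophenyl ring, and N9 stands between C2 and O3. C1-C2 and C8-O3 form, and these two new bonds close a ring in the product. C1-C8 becomes single. C2-N9 is drawn triple in the reactant and double in the product. The rest of the substrate is drawn alike on both sides.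

How high would the barrier be? The forecaster reasoned that the methylene spacer would isolate the alkene from the indole nitrogen and the conjugated system beyond it. It judged that the large group would exert only a mild inductive withdrawal. It expected the fluorine on the dipole to change little. The forecaster concluded that the barrier should resemble that of a simple aryl nitrile oxide adding to a small alkene. It reasoned that such additions would be fairly easy because the linear dipole would be high in energy and would bend readily. It expected dispersion contact between the dipole's aryl ring and the indole framework to lower the barrier somewhat.

And the two forming bonds? The forecaster expected C1-C2 to be the shorter contact at the saddle point. It reasoned that C2 would have the larger orbital coefficient and that terminal C1 would reach it easily. It expected C8-O3 to be noticeably longer, because the internal carbon C8 would be harder to reach and carbon-oxygen bond formation would be less advanced.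

What does the calculation say on the energy? For everything that comes now, the scale is gas-phase electronic energy, from the separate molecules. The source of both energies and geometries is OrbMol v2, a neural network potential. The potential aims to copy ωB97M-V with def2-TZVPD. A small network trained on related steps at the potential's target DFT level corrected both geometries and energies. The step as drawn has a reaction energy of -59.1 kcal/mol between the isolated, relaxed molecules of the two sides. The reactants face a barrier of 5.3 kcal/mol. The blind guess of 10.0 kcal/mol for the barrier lies 4.7 kcal/mol over the calculated value. The barrier belongs to a single starting conformer.

How far have the bonds changed at the saddle point? For this question, GFN2-xTB gave both the charges and the Wiberg bond orders. The two new bonds show a C1-C2 bond order of 0.27 at the saddle point and a C8-O3 bond order of 0.20. Beside them stand a C1-C8 bond order of 1.69, a C2-N9 bond order of 2.06 and an N9-O3 bond order of 1.37. Between the two molecules, the substrate has given up electron density at the saddle point, and the fluorophenyl nitrile oxide has taken up electron density at the transition state.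

What remains is the distances. In the product, the two new bonds measure a C1-C2 distance of 1.51 Å at the product end and a C8-O3 distance of 1.44 Å at the product end of the path. The computed saddle point shows C1-C2 measuring 2.16 Å. The guess of 2.24 Å for C1-C2 is 0.08 Å longer than the calculated value. The same structure has C8-O3 measuring 2.26 Å at the saddle point. The guess of 2.40 Å for C8-O3 is 0.14 Å longer than the calculated value.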